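Two bonds have to form in `FC(F)(F)[C:9]#[N+:2][S-:8].C1COC([C:6]#[N:5])O1>>FC(F)(F)[c:9]1[n:2][s:8][c:6](C2OCCO2)[n:5]1`: C9-N5 and S8-C6. The drawing marks no bond as breaking outright. C9-N2 and N5-C6 stand as triple bonds on the left and as ring bonds on the right.

As drawn, from left to right, this step is a 1,3-dipolar cycloaddition of a nitrile sulfide to a cyano group.

Partner A is `FC(F)(F)[C:9]#[N+:2][S-:8]`, which bears N2, S8 and C9, and partner B is `[N:5]#[C:6]C1OCCO1`, which bears N5 and C6. Each new bond joins an end of partner A to an end of partner B: carbon C9 meets nitrogen N5, and sulfur S8 meets carbon C6. The trifluoromethyl group sits on C9. Partner B carries a five-membered ring with two oxygen atoms. That ring is attached to C6.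

How long are the two new bonds at the saddle point? The optimised structure has C9-N5 at 2.15 Å and S8-C6 at 2.71 Å at the transition state, and it shows a single imaginary frequency of 271i cm-1. The path ends with a C9-N5 distance of 1.37 Å at the product end of the path and an S8-C6 distance of 1.74 Å.

How far has each bond come by that point? The bond orders are of Wiberg's kind, in the IAO basis and the charges are IAO charges, at B3LYP-D3(BJ)/def2-SVP. C9-N5 has made 18% of its change in bond order at the transition state, and S8-C6 has made 17% of its change in bond order. C9-N5 and S8-C6 are about equally far along at the transition state, with a synchronicity of 0.96 at the transition state. The two bonds drawn triple stand there as C9-N2 with a bond order of 2.24 at the transition state and N5-C6 with a bond order of 2.67.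

Where between the two ends does this point lie, and how many stages does the path have? On average the two forming bonds stand at 17% of their change in bond order, and this is an early transition state. In the calculation, the path runs in one stage.

Which partner gives electrons? Partner A has given up 0.03 e of charge at the transition state, and partner B has taken up 0.03 e of charge at the transition state. Looking at the atoms that meet, the sulfur end has -0.06 e on S8 at the reactant end of the path and 0.02 e on S8 at the transition state. The nitrogen end of the cyano group has -0.24 e on N5 at the reactant end of the path and -0.24 e on N5 at the transition state.

What does it cost to bend each partner into shape? This is the point where energies enter the account, and energies are given in electronic energy at ωB97M-V/def2-TZVP//B3LYP-D3(BJ)/def2-SVP in the gas phase and a barrier is counted from the complex of the two partners, unless something else is named. For the bending itself, the electronic distortion energy of partner B at B3LYP-D3(BJ)/def2-SVP in the gas phase, 4.5 kcal/mol, is smaller than that of partner A, 12.2 kcal/mol. The contact between the two bent partners comes to an electronic interaction energy of -15.8 kcal/mol between the two distorted partners at the transition state at B3LYP-D3(BJ)/def2-SVP in the gas phase.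

How high is the barrier? The calculation gives an 11.0 kcal/mol barrier above the complex of the two partners, in electronic energy at ωB97M-V/def2-TZVP//B3LYP-D3(BJ)/def2-SVP in the gas phase.

Where does the step end, once the new ring stands? The product lies at a reaction energy of -62.3 kcal/mol between the minima at the two ends of the path, in electronic energy at ωB97M-V/def2-TZVP//B3LYP-D3(BJ)/def2-SVP in the gas phase.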